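`[C@H](NC(OC(C)(C)C)=O)(c1ccccc1)[C@@H](O)C(O[C@H]1C[C@H]2[C@]34O[C@@]4(C[C:3](c4c3cccc4)=[CH2:6])[C@]1(C)C2(C)C)=O.[C:8](C)(C)C`

How far apart do C6 and C8 stand at the transition state of this step, and how high is the barrier there?

I write the step down: `[C@H](NC(OC(C)(C)C)=O)(c1ccccc1)[C@@H](O)C(O[C@H]1C[C@H]2[C@]34O[C@@]4(C[C:3](c4c3cccc4)=[CH2:6])[C@]1(C)C2(C)C)=O.[C:8](C)(C)C>>C[C@]12C(C)(C)[C@H]([C@]34O[C@@]14C[C:3]([CH2:6][C:8](C)(C)C)c1ccccc13)C[C@@H]2OC(=O)[C@H](O)[C@@H](NC(=O)OC(C)(C)C)c1ccccc1`

What happens here is an addition of a carbon radical to the methylene carbon of a vinyl arene.

Now I read the atoms. C3 is a ring carbon, doubly bonded to C6. C6 is the methylene end and carries two hydrogens. One neighbour of C3 is a ring methylene. The other is a carbon of the benzene ring. C8 is the radical centre of the tert-butyl radical and bears three methyl groups. On the right of the arrow, C8 is bonded to C6, and C3 is the radical centre, right beside that benzene ring.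

I commit to the bond count. One bond forms, C6-C8. C6-C3 drops to a single bond. Nothing is drawn as breaking.

Two questions come next. How far is C8 from C6 at the saddle? And what length does C6-C3 have there?

I take the double bond as my gauge. In the reactant the substrate has C6-C3 at 1.33 Å at the path's start. The saddle point shows a C6-C8 separation of 2.33 Å at the saddle point and a C6-C3 distance of 1.35 Å at the saddle point. I set the product beside it: the product has C6-C8 at 1.55 Å at the path's product end and a C6-C3 distance of 1.50 Å at the product end.

Now I need an energy, and one convention covers it: counting starts at the complex of the two partners, with gas-phase free energy (298 K and 1 atm, low modes treated after Grimme). The neural network potential OrbMol v2 produced the geometries and energies.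

For the addition of the tert-butyl radical to the substrate, the calculation finds a 4.0 kcal/mol barrier. One number remains, the balance of the step. I write it down as a reaction energy of -27.6 kcal/mol, from the first minimum to the last. The barrier counts from a single arrangement and conformer of the partners, and a lower one may exist. The potential was fitted to ωB97M-V in def2-TZVPD.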